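The bonds to be made and broken in `C[C@:1]1(F)[CH:4]=[CH:7][O:6]1>>C/[C:1](F)=[CH:4]/[CH:7]=[O:6]` all lie among the four ring atoms C1, C4, C7 and O6. As drawn, from left to right, this step is a four-electron ring opening of a 2H-oxete.

The reactant is a four-membered ring of three carbons and one oxygen. O6 is joined by single bonds to C1 and to C7, and C4 and C7 are linked by the one double bond of the ring. C1 is the saturated ring carbon: it is a stereocentre and carries a methyl group and a fluorine atom besides its ring bonds to O6 and C4. C4 and C7 each carry one hydrogen, and O6 carries nothing beyond its two ring bonds.

O6-C1 breaks, and it is the one bond that is lost in this step; no bond forms between atoms that were unjoined. The other three ring bonds stay, with changed order: O6-C7 rises to a double bond, C4-C1 rises to a double bond, and C7-C4 drops to a single bond.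

The product is an open-chain unsaturated aldehyde, an isomer of the reactant. C7 is now the carbonyl carbon, bearing O6 and its hydrogen, while C1 bears the methyl group and the fluorine atom on a doubly bonded carbon and has ceased to be a stereocentre. As drawn, the methyl group and C7 lie on opposite sides of the C4-C1 double bond, which places the fluorine atom on the same side as C7.

Electronic energies in the gas phase, barriers from the reactant at its lowest located minimum; both levels on geometries from B3LYP-D3(BJ)/def2-SVP. The barrier of this step: 25.8 kcal/mol at B3LYP/def2-SVP; 25.4 kcal/mol at B3LYP-D3(BJ)/def2-SVP; the move, -0.4 kcal/mol. In its class, 206 steps computed alike, the same change comes to -0.5 kcal/mol in the median and to between -0.9 kcal/mol and 0.0 kcal/mol in eight of ten: this step lies inside that span. Between B3LYP/def2-SVP and B3LYP-D3(BJ)/def2-SVP the class's median move is small, -0.5 kcal/mol: on a next step of this class computed alike it is the allowance that counts: 0.5 kcal/mol around the barrier at B3LYP/def2-SVP with the median added, as in eight of ten or more of these steps. Held against this step: the sum, 25.3 kcal/mol, lies 0.1 kcal/mol from the barrier at B3LYP-D3(BJ)/def2-SVP, 25.4 kcal/mol: inside the allowance.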